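`Fc1ccccc1[C:5]#[N+:3][CH2-:1].c1coc([C:7]#[N:8])n1`

Both reactions start from the same molecule, `Fc1ccccc1[C:5]#[N+:3][CH2-:1]`. A fluorinated benzene ring stands on C5, C5 is triple-bonded to N3, which carries a positive formal charge, and N3 is joined to C1, a methylene end with a negative formal charge. The partner in both is a molecule with a cyano group, made up of C7 and N8. The same two bonds form in both reactions, C5-C7 and C1-N8, as drawn here for one member: `Fc1ccccc1[C:5]#[N+:3][CH2-:1].c1coc([C:7]#[N:8])n1>>Fc1ccccc1[C:5]1=[N:3][CH2:1][N:8]=[C:7]1c1ncco1`. The product holds a five-membered ring.

What differs is the group on C7: an oxazol-2-yl ring in `[N:8]#[C:7]c1ncco1`, a trifluoromethyl group in `[N:8]#[C:7]C(F)(F)F`. C5-C7 forms at C7, so the changed group sits directly on a reacting atom. N8, the other end of the cyano group, is bonded to C7.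

Three things have to be known. Does this swap reach the barrier? Does it reach C5-C7, the bond on the changed atom? Does it reach C1-N8 as well?

The barrier comes first. Unless something else is named, an energy here is an electronic energy at ωB97M-V/def2-TZVP on geometries from B3LYP-D3(BJ)/def2-SVP in the gas phase and a barrier is counted from the separated molecules. The calculation finds that going from the trifluoromethyl member to the oxazol-2-yl member raises the barrier in electronic energy above the separated molecules at ωB97M-V/def2-TZVP//B3LYP-D3(BJ)/def2-SVP in the gas phase by 5.4 kcal/mol, from -2.2 kcal/mol to 3.2 kcal/mol.

That number covers the whole step, and the bonds still have to be looked at one at a time. Bond orders are Wiberg bond orders in the IAO basis, at B3LYP-D3(BJ)/def2-SVP. Where on the path do the two saddle points sit? The transition state is early in both members.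

The bond to ask about next is C5-C7, the one that forms on the changed atom. How far has it come in each member? The share of its change in bond order that C5-C7 has made at the transition state of the trifluoromethyl member, 22%, and that at the transition state of the oxazol-2-yl member, 27%, are about the same.

Then comes C1-N8, at the nitrogen end of the cyano group. What does this bond show? The share of its change in bond order that C1-N8 has made at the transition state of the oxazol-2-yl member, 21%, is larger than that at the transition state of the trifluoromethyl member, 14%.

How do the two forming bonds stand on average? The mean share of their change in bond order that the two forming bonds have made at the transition state of the oxazol-2-yl member, 24%, is larger than that at the transition state of the trifluoromethyl member, 18%. And how evenly do they change? The synchronicity at the transition state of the trifluoromethyl member, 0.77, is smaller than that at the transition state of the oxazol-2-yl member, 0.88.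

A sceptic also asks where the step ends. The computed answer is that the reaction energy in electronic energy between the separate, relaxed molecules of the two sides at ωB97M-V/def2-TZVP//B3LYP-D3(BJ)/def2-SVP in the gas phase for the oxazol-2-yl member, -70.1 kcal/mol, is higher than that for the trifluoromethyl member, -72.8 kcal/mol.

One check remains: what do the two barriers look like with the method used for the geometries? Computed that way, the barrier in electronic energy above the separated molecules at B3LYP-D3(BJ)/def2-SVP in the gas phase for the oxazol-2-yl member, 1.1 kcal/mol, is higher than that for the trifluoromethyl member, -5.8 kcal/mol.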